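Notes to self on what "the barrier" means for this cycloaddition. Start from the drawings. The dipole `C=C[C:2]#[N+:8][O-:7]` carries a vinyl group on C2, and O7 is its other end, with N8 between them. The partner `O=C1CCC[CH:1]=[C:4]1F` is a six-membered ring in which C4 bears the fluorine and sits next to the ketone carbon, while C1 bears a hydrogen and a ring methylene. C2-C1 forms and O7-C4 forms, and the reacting atoms make a ring of five atoms at the saddle point. The product is `C=CC1=NO[C@@]2(F)C(=O)CCC[C@@H]12`.

The forecaster reasoned that the carbon end of the dipole would reach for C1, which it thought the more electrophilic end of the alkene. It expected the carbonyl group to help the carbon-carbon bond along and the fluorine to matter less. Closing onto the fully substituted C4 was expected to cost something, and the vinyl group should damp the dipole slightly. For the reaction energy, the forecaster argued that trading two pi bonds for two sigma bonds would release a lot of energy, and it thought that lost enone conjugation and the fused ring junction would take some back.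

Convention before any energy: unless something else is named, an energy here is an electronic energy at ωB97M-V/def2-TZVP on geometries from B3LYP-D3(BJ)/def2-SVP in the gas phase, and a barrier is counted from the separated molecules. For the climb, the calculation gives a 13.9 kcal/mol barrier in electronic energy above the separated molecules at ωB97M-V/def2-TZVP//B3LYP-D3(BJ)/def2-SVP in the gas phase. The blind forecast of 14.0 kcal/mol for the barrier in electronic energy above the separated molecules at ωB97M-V/def2-TZVP//B3LYP-D3(BJ)/def2-SVP in the gas phase came out 0.1 kcal/mol too high, which counts as a hit. On the energy of the whole step: the blind forecast of -42.0 kcal/mol for the reaction energy in electronic energy between the separate, relaxed molecules of the two sides at ωB97M-V/def2-TZVP//B3LYP-D3(BJ)/def2-SVP in the gas phase came out 10.0 kcal/mol too high.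

Now the kinds of energy, one at a time. With zero-point energy added, going from electronic energy to electronic energy with zero-point energy at B3LYP-D3(BJ)/def2-SVP in the gas phase moves the barrier, counted from the separated molecules, by 0.8 kcal/mol, which counts as about the same. Next, going from electronic energy to enthalpy at B3LYP-D3(BJ)/def2-SVP in the gas phase moves the barrier, counted from the separated molecules, by 0.4 kcal/mol, which counts as about the same. The free energy is a different matter: going from electronic energy to free energy (harmonic, 1 atm) at B3LYP-D3(BJ)/def2-SVP in the gas phase raises the barrier, counted from the separated molecules, by 13.7 kcal/mol. Low modes after Grimme: every vibration's entropy is interpolated between harmonic oscillator and free rotor, leaning toward the rotor the softer the vibration is, while zero-point energy and enthalpy stay harmonic. Treated that way, the same saddle point has a 28.1 kcal/mol barrier in free energy (low modes after Grimme, 1 atm) above the separated molecules at ωB97M-V/def2-TZVP//B3LYP-D3(BJ)/def2-SVP in the gas phase. Changing the standard state leaves a 26.2 kcal/mol barrier in free energy (low modes after Grimme, 1 M) above the separated molecules at ωB97M-V/def2-TZVP//B3LYP-D3(BJ)/def2-SVP in the gas phase.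

Then the level of theory on fixed geometries: the barrier in electronic energy above the separated molecules in the gas phase, always with the saddle point and the minima on both sides as optimised at B3LYP-D3(BJ)/def2-SVP, comes to 8.7 kcal/mol at B3LYP-D3(BJ)/def2-SVP, 11.9 kcal/mol at B3LYP-D3(BJ)/def2-TZVP, 14.8 kcal/mol at M06-2X/6-311+G(d,p), 12.8 kcal/mol at ωB97X-D/def2-SVP and 13.9 kcal/mol at ωB97M-V/def2-TZVP.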